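`C[C:2](C)=[S+:8][O-:9].CC(=O)[C:1]#[CH:6]`

Start with the bonds to be made, C2-C6 and O9-C1, and the bonds to be changed, C2-S8 and C6-C1, and find all four on the drawing: `C[C:2](C)=[S+:8][O-:9].CC(=O)[C:1]#[CH:6]>>CC(=O)[C:1]1=[CH:6][C:2](C)(C)[S:8][O:9]1`. The step drawn here, read from left to right, is a 1,3-dipolar cycloaddition of a sulfine (a thiocarbonyl oxide) to an alkyne.

What do you have on the left? The sulfine `C[C:2](C)=[S+:8][O-:9]` has two methyl groups on C2, and C2 is double-bonded to S8. S8 bears a positive formal charge and is singly bonded to O9, which bears a negative formal charge. The alkyne `[CH:6]#[C:1]C(C)=O` has a triple bond between C1 and C6, with a hydrogen on C6 and an acetyl group on C1.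

And on the right? You have one molecule, `CC(=O)[C:1]1=[CH:6][C:2](C)(C)[S:8][O:9]1`, with no formal charges. Its five-membered ring runs through C1, C6, C2, S8 and O9 and closes with the new bond from O9 to C1. What is gone from the left side? Two multiple bonds are, as drawn: C2-S8 drops to a single bond, and the triple bond C6-C1 is a double bond on the right. Which atoms surround C2 now? It carries its two methyl groups, S8 and C6. C1 carries the acetyl group, O9 and C6.

By reaction energy is meant the difference between the separate, relaxed molecules of the two sides; all energies are electronic energies in the gas phase; the geometries come from B3LYP-D3(BJ)/def2-SVP and stay the same at both levels. This step's reaction energy reads -64.0 kcal/mol at B3LYP-D3(BJ)/def2-SVP and -51.8 kcal/mol at ωB97M-V/def2-TZVP; the shift is +12.2 kcal/mol. For this class (679 counted steps), the median shift is +11.6 kcal/mol, with eight of ten between +9.0 kcal/mol and +13.7 kcal/mol; among those counted, this step lies inside that span. Given a further step of the class, the class's rule gives its reaction energy at ωB97M-V/def2-TZVP as the one at B3LYP-D3(BJ)/def2-SVP plus 11.6 kcal/mol, usually to within 2.6 kcal/mol, as far as that span reaches from the median; the margin is on the shift between the two levels alone, not on how accurate either level is. This step by the rule: -64.0 kcal/mol plus 11.6 kcal/mol comes to -52.4 kcal/mol; at ωB97M-V/def2-TZVP the calculation gives -51.8 kcal/mol, a gap of 0.6 kcal/mol, inside the margin.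

How often such an estimate holds was counted on some computed cases of the class; for further cases it may hold less often.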